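Question: given the reaction `C[C:4](C)([CH3:5])[C@H:1](N)[CH:6]=O>>C[C:4](C)=[CH:1]N.O=[CH:6][CH3:5]`, what did a forecast made from the structures alone say about the barrier, the lengths of the changing bonds and the look of the transition state, and what does the calculation give for each?

The forecaster's first thought was that this should be a fragmentation through a ring of four carbon atoms. It reasoned that two strong single bonds between carbon atoms would have to be given up in an electronically unfavourable four-centre arrangement. The forecaster concluded that the barrier should therefore be very high. It expected the amino group on C1 to soften this somewhat by lending its lone pair as the bond to the formyl carbon stretched. The forecaster thought that a formyl carbon should put up with partial bonding better than a saturated carbon would. It inferred that C1-C6 should be essentially broken at the transition state. The forecaster pictured the methyl group as in flight between its two partners, and it reasoned that a bridging methyl carbon would bond poorly to both. The new contact C5-C6 was therefore expected to be still long. The forecaster judged that one advanced breaking bond beside a partly developed forming bond should give a central transition state.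

Before the numbers, here is what the drawn structures themselves say. The reactant `C[C:4](C)([CH3:5])[C@H:1](N)[CH:6]=O` carries a tert-butyl group, an amino group and a formyl group on C1. C4 is the quaternary carbon, C5 is one of its methyl groups, and C6 is the formyl carbon. In the products, C5 and C6 are bonded to each other in `O=[CH:6][CH3:5]`, while C4 and C1 are joined by a double bond in `C[C:4](C)=[CH:1]N`. So C5-C6 forms, C4-C5 breaks, C1-C6 breaks, and C4-C1 rises to a double bond. At the transition state the reacting atoms form a ring of four atoms.

The saddle point and the energies are the RGD1 data set's: electronic energies at B3LYP-D3/TZVP in the gas phase, each side as the set optimised it, each molecule on its own. The set assigned the saddle point to this reaction with a trained classifier and reports no path followed from it at a DFT level. Bond orders (Wiberg, IAO basis) and IAO charges are ours, at B3LYP-D3(BJ)/def2-SVP on the set's geometries.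

The geometry of the ring comes before the energies. For the bond between the methyl carbon and the formyl carbon, the optimised saddle point has C5-C6 measuring 1.92 Å at the transition state, with a bond order of 0.55 for C5-C6. On that contact, the forecast of 2.20 Å for C5-C6 was 0.28 Å too long. The bond that ties the formyl group to C1 is the next to ask about. The calculation finds C1-C6 measuring 1.61 Å, along with a bond order of 0.79 for C1-C6. The forecast of 2.60 Å for C1-C6 was 0.99 Å too long. The third changing single bond is the one between the quaternary carbon and its methyl group, and here the saddle point shows C4-C5 measuring 2.33 Å and a bond order of 0.29 for C4-C5. Set side by side, C1-C6 at the transition state, 1.61 Å, is shorter than C4-C5, 2.33 Å. The bond meant to become the double bond of the enamine has a bond order of 1.05 for C4-C1 at the transition state.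

How far has each bond come in terms of bond order? For the two breaking bonds, C4-C5 has made 71% of its change in bond order, and C1-C6 has made 18% of its change in bond order. For the forming one, C5-C6 has made 54% of its change in bond order. Comparing the formyl bond with each of the others: at the transition state, C4-C5 is further along than C1-C6, and at the transition state, C1-C6 is less advanced than C5-C6. The spread among the bonds is expressed by a synchronicity of 0.69 at the transition state. Averaged over the ring, the three forming and breaking bonds have made 48% of their change in bond order on average at the transition state. As to the position of the saddle point between the two sides, the blind forecast that the transition state would be central holds: this is a central transition state.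

The energies remain. Between reactant and products the data set has a reaction energy of 13.6 kcal/mol. For the back reaction it has a reverse barrier of 62.3 kcal/mol above the separate products. In the forward direction the computed result is a barrier above the reactant that comes to 75.9 kcal/mol. On this height, the blind forecast of 95.0 kcal/mol for the barrier was 19.1 kcal/mol too high.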